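A: On seeing `[H]/N=[C:4](/C)[CH:6](N)[CH:7](O)[OH:2]`, the forecaster thought of a four-centre rearrangement that should run as one concerted event.

B: Read me the skeleton as drawn.

A: C4 is the imine carbon and bears a methyl group. C6 bears the amino group and is joined to both C4 and C7. C7 bears two hydroxyl groups, and O2 is the oxygen of one of them. On the product side stand `N/[CH:6]=[CH:7]/O` and `[H]/N=[C:4](/C)[OH:2]`.

B: Then the chain is cut. Which bonds change?

A: C4-O2 forms. C6-C4 breaks. C7-O2 breaks. In the drawn products C7-C6 rises to a double bond. The reacting atoms form a ring of four atoms at the saddle point.

B: How did the forecaster get from there to a barrier?

A: The forecaster reasoned that C4 could accept a lone pair of O2. It reasoned that the hydroxyl group left on C7 should ease the departure of O2. The forecaster argued that the amino group should steady whatever carbanion-like character C6 would acquire, probably mistakenly, since this lone-pair donor steadies an adjacent cation but does little for a carbanion. Against that, the forecaster judged such a small cyclic transition state to be unfavourable in geometry and in electrons, so it expected a barrier that the donor groups would bring down from that of a bare hydrocarbon case.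

B: And the geometry?

A: The forecaster pictured the new carbon-oxygen bond as advanced yet still long. It expected the carbon-carbon bond under cleavage to be stretched further than that. The forecaster assumed about equal progress in making and breaking and products steadied by conjugation, so the saddle point should be central.

B: Start with the forming bond. What does the optimised saddle point have?

A: It has C4-O2 measuring 1.63 Å at the transition state, against C4-O2 measuring 1.35 Å at the product end of the path. On that distance, the blind forecast of 1.90 Å for C4-O2 at the transition state is 0.27 Å longer than the calculated value.

B: Now the carbon-carbon bond.

A: The path starts with C6-C4 measuring 1.54 Å at the reactant end of the path and reaches C6-C4 measuring 1.74 Å at the transition state. The forecast of 2.10 Å for C6-C4 is 0.36 Å longer than the calculated value.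

B: The third bond of the ring had no guess attached, but where is it?

A: The same structures have C7-O2 measuring 1.39 Å at the reactant end of the path and C7-O2 measuring 2.00 Å at the transition state.

B: Lengths of unlike bonds are awkward to set side by side. Is there a common scale?

A: Yes, with one convention: by bond order is meant the Wiberg bond order in the IAO basis, by charge the IAO charge, at B3LYP-D3(BJ)/def2-SVP. On that scale C4-O2 has made 59% of its change in bond order at the transition state, and C6-C4 has made 30% of its change in bond order. For these two bonds, making is further ahead of breaking than in the forecaster's guess of about equal progress.

B: And C7-O2?

A: C7-O2 has made 68% of its change in bond order. Between the two breaking bonds, the bond order of C7-O2 at the transition state, 0.32, is smaller than that of C6-C4, 0.67.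

B: What of the sequence over the whole path?

A: Along the path C6-C4 lags behind C4-O2, and along the path C6-C4 lags behind C7-O2. Also, the path has a single stage.

B: And the mean over the ring?

A: The three forming and breaking bonds have made 52% of their change in bond order on average at the transition state. As for the place of the saddle point, the blind forecast that the transition state would be central holds: the saddle point is central.

B: That leaves the energies. Under which convention?

A: Throughout, energies are given in electronic energy at M06-2X/def2-TZVP//B3LYP-D3(BJ)/def2-SVP in the gas phase, unless something else is named, and a barrier is counted from the minimum at the reactant end of the path. Between the two ends the calculation finds a reaction energy in electronic energy between the minima at the two ends of the path at M06-2X/def2-TZVP//B3LYP-D3(BJ)/def2-SVP in the gas phase that comes to 15.6 kcal/mol.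

B: How high is the climb, and does it depend on the functional?

A: One functional yields a 71.7 kcal/mol barrier in electronic energy above the minimum at the reactant end of the path at B3LYP-D3(BJ)/def2-SVP in the gas phase. Another yields a 74.5 kcal/mol barrier in electronic energy above the minimum at the reactant end of the path at ωB97M-V/def2-TZVP//B3LYP-D3(BJ)/def2-SVP in the gas phase. The third yields a 76.8 kcal/mol barrier in electronic energy above the minimum at the reactant end of the path at M06-2X/def2-TZVP//B3LYP-D3(BJ)/def2-SVP in the gas phase.

B: And set against that number?

A: Here the blind forecast of 42.0 kcal/mol for the barrier in electronic energy above the minimum at the reactant end of the path at M06-2X/def2-TZVP//B3LYP-D3(BJ)/def2-SVP in the gas phase lies 34.8 kcal/mol under the calculated value.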